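Two bonds have to break and none is drawn as new in `C[C@@H]1[C@@H](CO)[C@@H:8]2[CH:7]=[N:5][C@H:2]1[N:3]=[N:9]2>>C[C@@H]1[C@@H](CO)[CH:8]=[CH:7][N:5]=[CH:2]1.[N:9]#[N:3]`: C8-N9 and N3-C2. As drawn, from left to right, this step is a retro-Diels-Alder loss of dinitrogen from the bridged adduct of an azine and an alkene or allene. In the reactant, C2 and C8 are the bridgeheads. They carry three bridges: N3-N9, the unit of C7 and N5, and two ring carbons, one with a methyl group and one with a hydroxymethyl group. The drawing asks for further changes in the ring that remains: C8-C7 rises to a double bond, C2-N5 rises to a double bond, and N5-C7 drops to a single bond. N9-N3, drawn double in the reactant, leaves as the triple bond of dinitrogen.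

What has to be known is how high the saddle point between these two ends stands. And what does that height mean: which energy, counted from where? One saddle point can carry several numbers, each correct, and a sceptic asks each for its terms.

A convention comes first: unless the sentence names something else, read every energy as electronic energy at ωB97M-V/def2-TZVP on geometries from B3LYP-D3(BJ)/def2-SVP in the gas phase and every barrier as measured from the reactant at its lowest located minimum. On that footing, the calculation finds a barrier that comes to 13.0 kcal/mol in electronic energy above the reactant at its lowest located minimum at ωB97M-V/def2-TZVP//B3LYP-D3(BJ)/def2-SVP in the gas phase.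

What happens once the molecule is allowed its vibrations? The first term to ask about is the zero-point energy. With it comes a barrier that comes to 10.9 kcal/mol in electronic energy with zero-point energy above the reactant at its lowest located minimum at ωB97M-V/def2-TZVP//B3LYP-D3(BJ)/def2-SVP in the gas phase. As a shift, the barrier, counted from the reactant at its lowest located minimum, falls by 2.1 kcal/mol when electronic energy with zero-point energy takes the place of electronic energy at B3LYP-D3(BJ)/def2-SVP in the gas phase.

The enthalpy of activation is the heat that must go in at constant pressure to bring the reactant to the saddle point. Its computed value is a barrier that comes to 11.2 kcal/mol in enthalpy above the reactant at its lowest located minimum at ωB97M-V/def2-TZVP//B3LYP-D3(BJ)/def2-SVP in the gas phase. Taken as a shift, the barrier, counted from the reactant at its lowest located minimum, falls by 1.8 kcal/mol when enthalpy takes the place of electronic energy at B3LYP-D3(BJ)/def2-SVP in the gas phase.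

Then comes the free energy, and a sceptic asks which treatment and which standard state stand behind it. Its first version is a barrier that comes to 10.5 kcal/mol in free energy (harmonic, 1 atm) above the reactant at its lowest located minimum at ωB97M-V/def2-TZVP//B3LYP-D3(BJ)/def2-SVP in the gas phase. Beside it stands a shift: the barrier, counted from the reactant at its lowest located minimum, falls by 2.5 kcal/mol when free energy (harmonic, 1 atm) takes the place of electronic energy at B3LYP-D3(BJ)/def2-SVP in the gas phase.

What of the low modes? The calculation reports a barrier that comes to 10.6 kcal/mol in free energy (low modes after Grimme, 1 atm) above the reactant at its lowest located minimum at ωB97M-V/def2-TZVP//B3LYP-D3(BJ)/def2-SVP in the gas phase. As a shift, the barrier, counted from the reactant at its lowest located minimum, falls by 2.4 kcal/mol when free energy (low modes after Grimme, 1 atm) takes the place of electronic energy at B3LYP-D3(BJ)/def2-SVP in the gas phase.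

Now the standard state. One version is a barrier that comes to 10.5 kcal/mol in free energy (harmonic, 1 M) above the reactant at its lowest located minimum at ωB97M-V/def2-TZVP//B3LYP-D3(BJ)/def2-SVP in the gas phase. The last of the set is a barrier that comes to 10.6 kcal/mol in free energy (low modes after Grimme, 1 M) above the reactant at its lowest located minimum at ωB97M-V/def2-TZVP//B3LYP-D3(BJ)/def2-SVP in the gas phase.

From where is all this counted? The left side of the drawing holds one molecule, so the count starts on that molecule. A second reference deserves a check, and it brings a barrier that comes to 13.0 kcal/mol in electronic energy above the minimum at the reactant end of the path at ωB97M-V/def2-TZVP//B3LYP-D3(BJ)/def2-SVP in the gas phase.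

Where does the step lead? The step has a reaction energy of -34.4 kcal/mol in electronic energy between the minima at the two ends of the path at ωB97M-V/def2-TZVP//B3LYP-D3(BJ)/def2-SVP in the gas phase. The path shows a reaction energy of -31.5 kcal/mol in electronic energy between the minima at the two ends of the path at B3LYP-D3(BJ)/def2-SVP in the gas phase.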